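In `C=C/[CH:2]=[N+:8](/C)[O-:7]`, C2 carries a vinyl group and one hydrogen and is joined by a double bond to N8. N8 bears a methyl group and O7; it has a formal positive charge, and O7 has a formal negative one. The three atoms C2, N8 and O7 form the unit that adds across the alkyne. In `CO[C:1]#[CH:5]`, a triple bond joins C1 and C5. C1 carries a methoxy group, and C5 carries one hydrogen.

Each partner has two different reacting ends, so two orientations are possible, and each closes a five-membered ring from the same pair of molecules. On the path named substituted carbon at oxygen, drawn as `C=C/[CH:2]=[N+:8](/C)[O-:7].CO[C:1]#[CH:5]>>C=C[C@H:2]1[N:8](C)[O:7][C:1](OC)=[CH:5]1`, C2-C5 and O7-C1 form. The methoxy-bearing carbon C1 then sits in the ring between O7 and C5, bonded to two oxygens, as in `C=C[C@@H]1C=C(OC)ON1C`. On the path named substituted carbon at carbon, drawn as `C=C/[CH:2]=[N+:8](/C)[O-:7].CO[C:1]#[CH:5]>>C=C[C@@H:2]1[N:8](C)[O:7][CH:5]=[C:1]1OC`, C2-C1 and O7-C5 form. There C1 sits in the ring between C2 and C5, and O7 is bonded to C5, the carbon that carries the hydrogen, as in `C=C[C@H:2]1[C:1](OC)=[CH:5][O:7][N:8]1C`. On both paths two bonds form, C2-N8 drops to a single bond, and C1-C5 drops to a double bond. The paths differ only in which alkyne carbon meets which end of the three-atom unit.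

From the structures one would expect the methoxy group to set the orientation. The forecaster reasoned that its oxygen lone pair would push electron density onto C5. The forecaster reasoned that C5 would be the nucleophilic end of the alkyne and that C1 would be its electrophilic end. The forecaster reasoned that C2 would be the electrophilic end of the other partner and that O7 would be its nucleophilic end. The natural match would then pair C5 with C2 and O7 with C1. The forecaster argued that the rival path would pair nucleophile with nucleophile and would have to fight the polarization of both partners. The forecaster argued that two oxygens on C1 would stabilise the substituted carbon at oxygen path as well. The forecaster expected that the substituted carbon at oxygen path would be the faster one. The forecaster guessed a definite size for the gap between the two barriers.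

The level is ωB97M-V/def2-TZVP//B3LYP-D3(BJ)/def2-SVP in the gas phase, the energies are given in electronic energy and a barrier is counted from the separated molecules, unless something else is named. The blind forecast that the substituted carbon at oxygen path would have the lower barrier holds: the barrier in electronic energy above the separated molecules at ωB97M-V/def2-TZVP//B3LYP-D3(BJ)/def2-SVP in the gas phase on the substituted carbon at carbon path, 15.3 kcal/mol, is higher than that on the substituted carbon at oxygen path, 13.0 kcal/mol. As for the size of the gap, the blind forecast of 4.0 kcal/mol for the gap by which the substituted carbon at oxygen path would lie below the other, both barriers taken in electronic energy above the separated molecules at ωB97M-V/def2-TZVP//B3LYP-D3(BJ)/def2-SVP in the gas phase, came out 1.7 kcal/mol too large, which counts as a hit. In the calculation, the barrier in electronic energy above the separated molecules at ωB97M-V/def2-TZVP//B3LYP-D3(BJ)/def2-SVP in the gas phase of the substituted carbon at oxygen path lies 2.3 kcal/mol below that of the substituted carbon at carbon path, and the substituted carbon at oxygen path is favoured over the substituted carbon at carbon path, of the paths computed. For comparison, the barrier in electronic energy above the separated molecules at B3LYP-D3(BJ)/def2-SVP in the gas phase on the substituted carbon at oxygen path, 8.8 kcal/mol, is lower than that on the substituted carbon at carbon path, 11.6 kcal/mol. Toward the products, the reaction energy in electronic energy between the separate, relaxed molecules of the two sides at ωB97M-V/def2-TZVP//B3LYP-D3(BJ)/def2-SVP in the gas phase on the substituted carbon at oxygen path, -55.5 kcal/mol, is lower than that on the substituted carbon at carbon path, -49.5 kcal/mol.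

Turning to the transition states, by bond order is meant the Wiberg bond order in the IAO basis, by charge the IAO charge, at B3LYP-D3(BJ)/def2-SVP. On both paths the reacting atoms form a ring of five atoms at the transition state. The optimised structures have 2.20 Å for C2-C5 and 2.16 Å for O7-C1 at the transition state of the substituted carbon at oxygen path, and 2.16 Å for C2-C1 and 2.12 Å for O7-C5 at the transition state of the substituted carbon at carbon path. The transition state is early in both paths.

The atoms that carry the new bonds are C2, O7, C1 and C5 on both paths. The calculation places C2 with a charge of -0.02 e at the transition state of the substituted carbon at oxygen path, C5 with a charge of -0.36 e and C1 with a charge of 0.19 e. The rival structure has C2 with a charge of -0.04 e at the transition state of the substituted carbon at carbon path, C1 with a charge of 0.10 e and C5 with a charge of -0.27 e. The charge on O7 at the transition state of the substituted carbon at oxygen path, -0.47 e, is more negative than that at the transition state of the substituted carbon at carbon path, -0.41 e. Does the charge on O7 at the transition state go along with the barrier? In this pair the lower barrier in electronic energy above the separated molecules at ωB97M-V/def2-TZVP//B3LYP-D3(BJ)/def2-SVP in the gas phase goes with the more negative charge on O7 at the transition state.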